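The reactant `C1N(C)CCN(c2ccc(c(c2)OC)Nc2nc3n(-c4cc([c:1]c(c4)CC)N(C(C=C)=O)C[CH:7]=[CH2:6])c(cc(c3cn2)C)=O)C1` carries its radical centre on the aromatic carbon C1. On one side of C1 stands the ring carbon bearing the ethyl group, and on the other the ring carbon bearing the amide nitrogen. That nitrogen also holds the acryloyl group and the allyl group, whose double bond joins C7 to the terminal carbon C6. The product `CN1CCN(c2ccc(Nc3ncc4c(n(c(cc4C)=O)-c4cc([c:1]5[CH2:6][CH:7]CN(c5c4)C(=O)C=C)CC)n3)c(OC)c2)CC1` has C1 bonded to C6 and bears its radical on C7. One bond forms, C6-C1, and C6-C7 becomes single. In kind, the step is a six-membered ring closure by an aryl radical onto an allyl group.

The forecaster reasoned that the aryl radical would be very reactive, with the unpaired electron in an in-plane orbital of strong s character. It expected a strongly exothermic addition and an early transition state with a long forming bond. The forecaster expected the short tether to pull the partners together somewhat. It reasoned that the chain would have to reach across for C6 to approach C1. The ethyl group should have little effect, and the distant heteroaryl substituent should hardly matter. Freezing the rotors of the tether should add a little to the free energy.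

The allyl double bond appears with C6-C7 measuring 1.32 Å at the start of the path. The forming bond comes out with a C6-C1 separation of 2.30 Å at the saddle, beside C6-C7 of length 1.35 Å in the transition structure. The forecast of 2.30 Å for C6-C1 proved right to the printed digit. Next comes C6-C1 measuring 1.51 Å at the product end of the path, alongside C6-C7 measuring 1.50 Å at the path's end.

How high is the step? OrbMol v2 (a neural network potential) provided both geometries and energies. Gas-phase free energy (low modes treated after Grimme, 298 K, 1 atm) is meant, counted from the minimum on the reactant side. The closure has a barrier that comes to 10.3 kcal/mol. The blind forecast of 9.0 kcal/mol for the barrier came out 1.3 kcal/mol too low. For the balance of the closure, the calculation yields a reaction energy of -31.1 kcal/mol between the minima at either end. The path began from a single starting conformer. The potential mimics ωB97M-V in def2-TZVPD.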